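`COC(=O)[C:3](C#N)=[N+:7]=[N-:9].CCS(=O)(=O)[C:5]#[N:8]`

Which bonds change when this diazo compound adds to this nitrile, and what barrier does the step have? On C3 of the diazo compound sit a methyl ester group and a cyano group, and on C5 of the nitrile sits an ethylsulfonyl group: `COC(=O)[C:3](C#N)=[N+:7]=[N-:9].CCS(=O)(=O)[C:5]#[N:8]>>CCS(=O)(=O)[C:5]1=[N:8][N:9]=[N:7][C@@:3]1(C#N)C(=O)OC`. As drawn, from left to right, this step is a 1,3-dipolar cycloaddition of a diazo compound to a nitrile.

C3 carries no hydrogen. It is joined by a double bond to N7, and N7 is joined by a double bond to the terminal nitrogen N9; as drawn, N7 bears the formal positive charge and N9 the formal negative charge. The chain C3, N7, N9 is the part of this molecule that reacts. In the nitrile, C5 is bonded to the sulfur of the ethylsulfonyl group on one side and by a triple bond to N8 on the other, and the pair C5 and N8 is the part that reacts. The ester group and the cyano group on C3 stay as drawn, and so does the ethylsulfonyl group on C5.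

Two bonds form: C3-C5 joins the two carbon atoms, and N9-N8 joins the two end nitrogen atoms. C3-N7 drops to a single bond. C5-N8, a triple bond in the nitrile, is drawn as a double bond in the product. At the saddle point the reacting atoms form a ring of five atoms.

The product holds a new ring and carries no formal charges. C3 now bears the ester group, the cyano group, N7 and C5, and is drawn as a stereocentre, while C5 keeps the ethylsulfonyl group.

On geometries from B3LYP-D3(BJ)/def2-SVP throughout: electronic energies in the gas phase, with barriers from the separated molecules. -10.1 kcal/mol: by so much this step's barrier moves from B3LYP/def2-SVP, 21.7 kcal/mol, to B3LYP-D3(BJ)/def2-SVP, 11.6 kcal/mol. That move has a median of -6.7 kcal/mol in its class (51 steps computed alike) and runs from -8.7 kcal/mol to -5.2 kcal/mol in eight of ten: this step lies under the lower end of that span. In eight of ten or more of these steps the class's median, added to the barrier at B3LYP/def2-SVP, gave the barrier at B3LYP-D3(BJ)/def2-SVP to within 2.0 kcal/mol: on a next step of the class computed alike allow for that much. This step's own sum, 15.0 kcal/mol, misses its barrier at B3LYP-D3(BJ)/def2-SVP by 3.4 kcal/mol: more than the allowance; without the median added the miss is 10.1 kcal/mol; this step is one of the 51 steps counted.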